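`c1cc(S(=O)(C)=O)cc(Cl)c1Nc1c(C)c(ncn1)O[C@@H]1C[C@@H:6]2[N:2]([C:1](=[O:4])[O:3]C(C)(C)C)[C@@H:5](COC2)C1`

We start with the groups beside the moving bond: C1 carries the carbonyl oxygen O4 and the tert-butoxy oxygen O3, and N2 carries the bridgehead carbons C5 and C6.

`c1cc(S(=O)(C)=O)cc(Cl)c1Nc1c(C)c(ncn1)O[C@@H]1C[C@@H:6]2[N:2]([C:1](=[O:4])[O:3]C(C)(C)C)[C@@H:5](COC2)C1`

We read C1-N2 as the axis, and N2 as the lone atom bridging C5 and C6 in a bicycle whose other bridges run through the ring oxygen and through the carbon bearing the aryloxy group. What happens here is a turn about the carbon-nitrogen bond in a carbamate. On the board we track O4 against C5 and C6 as the carbamate group turns. The energies and coordinates were computed with OrbMol v2 (a neural network potential).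

The forecaster, seeing only the drawing and the motion, noted that a local mirror plane through N2, the ring oxygen and the carbon bearing the aryloxy group exchanged C5 and C6. O4 therefore simply traded one equivalent bridgehead for the other, and only the way the distant aryl ether was frozen could leave an accidental difference, so the forecaster put the energy change at almost zero. The barrier was taken as the cost of losing overlap between the nitrogen lone pair and the carbonyl, starting from an ordinary carbamate. The tert-butoxy oxygen already weakened that donation compared with an amide, the forecaster reasoned, and the bridgehead carbons crowded the carbonyl and tert-butoxy oxygens in the planar ground state. The bridged nitrogen was also thought to pyramidalize readily at the saddle point, which took the barrier a little below the ordinary figure. At that saddle point the partial double bond was judged gone, with the axis stretched almost to a plain single bond between nitrogen and a carbonyl carbon.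

Now we turn to the calculation. Counting starts at the first minimum, with gas-phase electronic energy, unless noted. The turn costs an 18.7 kcal/mol barrier in electronic energy. The path was followed from a single starting conformer. The guess for the barrier in electronic energy, 14.0 kcal/mol, turned out 4.7 kcal/mol too low. Adding thermal terms, we get a free energy barrier of 18.4 kcal/mol at 298 K (Grimme's treatment of low modes). We also write down 19.9 kcal/mol in electronic energy for the reverse step. The step ends 1.2 kcal/mol below its start in electronic energy. In free energy at 298 K, the end minus the start is -1.0 kcal/mol. The guess for end minus start in electronic energy, 0.1 kcal/mol, proved 1.3 kcal/mol too high.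

Our eye then goes to the atoms around the axis. C6 and C5 trade places: C6 is on the side of O4 before the turn, C5 after the turn. The torsion angle O4-C1-N2-C5 reads 112° at the saddle point, against about 175° before the turn and about -10° after the turn. The dihedral angle O4-C1-N2-C6 is about 5° before the turn, -112° at the saddle point and about -165° after the turn. At the transition state C6 and C5 straddle the carbonyl plane and lean away from O4. Before the turn C1-N2 is 1.36 Å, at the transition state 1.41 Å, after the turn 1.36 Å. On the axis at the saddle point the forecaster named 1.45 Å, which is 0.04 Å too long. Before the turn the total of the bond angles around N2 is 359°, at the saddle point about 345°, after the turn 356°. C1-O4 stands at 1.20 Å at the saddle, against 1.22 Å before the turn and 1.21 Å after the turn. C1-O3 measures 1.34 Å in the transition structure, against 1.35 Å before the turn and 1.35 Å after the turn. Just one of the two paths over the top was computed. We finish by noting where our energies come from. The potential mimics ωB97M-V/def2-TZVPD.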